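`N#Cc1cccc([N:1]=[N+:5]=[N-:9])c1.CS(=O)(=O)/[CH:7]=[CH:8]/C`

Five atoms form the ring in which the bonds change, N1, N5 and N9 of the azide and C7 and C8 of the alkene, in the reaction `N#Cc1cccc([N:1]=[N+:5]=[N-:9])c1.CS(=O)(=O)/[CH:7]=[CH:8]/C>>CS(=O)(=O)[C@@H:7]1[N:1](c2cccc(C#N)c2)[N:5]=[N:9][C@H:8]1C`. The step drawn here, read from left to right, is a 1,3-dipolar cycloaddition of an azide to an alkene. N1 carries the cyanophenyl group, C7 the methylsulfonyl group and C8 a methyl group. Two bonds form, N1-C7 and N9-C8. C7-C8 drops to a single bond, and N1-N5 drops to a single bond.

How high is the saddle point between these structures? And how does the quoted height depend on the kind of energy, the level of theory and the medium? A starting convention comes first: the level is ωB97M-V/def2-TZVP//B3LYP-D3(BJ)/def2-SVP in the gas phase, the energies are given in electronic energy and a barrier is counted from the separated molecules, unless something else is named. On this convention the calculation gives a barrier that comes to 19.0 kcal/mol above the separated molecules, in electronic energy at ωB97M-V/def2-TZVP//B3LYP-D3(BJ)/def2-SVP in the gas phase.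

The kinds of energy form a ladder. Its next rung carries the zero-point term, with a barrier that comes to 20.0 kcal/mol above the separated molecules, in electronic energy with zero-point energy at ωB97M-V/def2-TZVP//B3LYP-D3(BJ)/def2-SVP in the gas phase. Enthalpy comes next, with a barrier that comes to 19.5 kcal/mol above the separated molecules, in enthalpy at ωB97M-V/def2-TZVP//B3LYP-D3(BJ)/def2-SVP in the gas phase. The harmonic free energy stands at a barrier that comes to 33.5 kcal/mol above the separated molecules, in free energy (harmonic, 1 atm) at ωB97M-V/def2-TZVP//B3LYP-D3(BJ)/def2-SVP in the gas phase. Its treatment of the low modes yields a barrier that comes to 34.6 kcal/mol above the separated molecules, in free energy (low modes after Grimme, 1 atm) at ωB97M-V/def2-TZVP//B3LYP-D3(BJ)/def2-SVP in the gas phase. For dissolved species, the standard state of a free energy is unit molar concentration of each species, in place of a reference pressure of the gas. With that standard state, the harmonic treatment shows a barrier that comes to 31.6 kcal/mol above the separated molecules, in free energy (harmonic, 1 M) at ωB97M-V/def2-TZVP//B3LYP-D3(BJ)/def2-SVP in the gas phase. The low-mode treatment shows a barrier that comes to 32.7 kcal/mol above the separated molecules, in free energy (low modes after Grimme, 1 M) at ωB97M-V/def2-TZVP//B3LYP-D3(BJ)/def2-SVP in the gas phase. The ladder also has a counterpart on the method of the geometries. There, going from electronic energy to free energy (low modes after Grimme, 1 M) at B3LYP-D3(BJ)/def2-SVP in the gas phase raises the barrier, counted from the separated molecules, by 13.7 kcal/mol.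

The same geometries can also carry other levels of theory. In the calculation, on the geometries optimised at B3LYP-D3(BJ)/def2-SVP, the saddle point's and those of the minima on both sides, the barrier in electronic energy above the separated molecules in the gas phase comes to 10.7 kcal/mol at B3LYP-D3(BJ)/def2-SVP, 22.0 kcal/mol at M06-2X/def2-TZVP, 16.2 kcal/mol at ωB97X-D/def2-SVP and 19.0 kcal/mol at ωB97M-V/def2-TZVP. Each shift can be taken against the geometry's own level. From B3LYP-D3(BJ)/def2-SVP to M06-2X/def2-TZVP//B3LYP-D3(BJ)/def2-SVP the barrier, counted from the separated molecules, rises by 11.3 kcal/mol; both barriers are in electronic energy in the gas phase. Likewise, from B3LYP-D3(BJ)/def2-SVP to ωB97X-D/def2-SVP//B3LYP-D3(BJ)/def2-SVP the barrier, counted from the separated molecules, rises by 5.5 kcal/mol; both barriers are in electronic energy in the gas phase.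

Continuum solvent comes last, in two models for each of two solvents. At B3LYP-D3(BJ)/def2-SVP, in electronic energy, a conductor-like polarizable continuum model of acetonitrile in place of the gas phase raises the barrier, counted from the separated molecules, by 2.7 kcal/mol. Beside it, at B3LYP-D3(BJ)/def2-SVP, in electronic energy, the SMD (solvation model based on density) continuum model of acetonitrile in place of the gas phase raises the barrier, counted from the separated molecules, by 1.3 kcal/mol. The other solvent completes the set. At B3LYP-D3(BJ)/def2-SVP, in electronic energy, a conductor-like polarizable continuum model of toluene in place of the gas phase raises the barrier, counted from the separated molecules, by 1.5 kcal/mol. Finally, at B3LYP-D3(BJ)/def2-SVP, in electronic energy, the SMD (solvation model based on density) continuum model of toluene in place of the gas phase moves the barrier, counted from the separated molecules, by 0.7 kcal/mol: the two values count as about the same.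

Where does the step lead? The path ends at the closed ring of `C[C@@H]1N=NN(c2cccc(C#N)c2)[C@H]1S(C)(=O)=O`. The step has a -19.7 kcal/mol reaction energy between the minima at the two ends of the path, in electronic energy at ωB97M-V/def2-TZVP//B3LYP-D3(BJ)/def2-SVP in the gas phase. The geometry's method gives a -15.4 kcal/mol reaction energy between the minima at the two ends of the path, in electronic energy at B3LYP-D3(BJ)/def2-SVP in the gas phase.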